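In the labelled reaction `C[C:5]1=[C:3](c2ccc(F)cc2)[CH2:10][CH:6]=[CH:4][CH2:8]1>>C[c:5]1[c:3](-c2ccc(F)cc2)[cH:10][cH:6][cH:4][cH:8]1.[H][H]`, the bond to be made is H10-H8, and the bonds to be broken are C10-H10 and C8-H8.

As drawn, from left to right, this step is a loss of dihydrogen from a cyclohexa-1,4-diene to an arene.

The reactant `C[C:5]1=[C:3](c2ccc(F)cc2)[CH2:10][CH:6]=[CH:4][CH2:8]1` is a six-membered carbon ring that runs C5, C3, C10, C6, C4, C8 and back to C5. Its two double bonds are C3-C5 and C4-C6. The methylene carbons C10 and C8 separate them and stand opposite each other in the ring: C10 bears H10 and a second hydrogen, and C8 bears H8 and a second hydrogen. Each methylene carbon has one neighbour from each double bond, C3 and C6 for C10, C5 and C4 for C8. The double bond C3-C5 carries both ring substituents: a methyl group on C5 and, on C3, a phenyl ring with fluorine para to its point of attachment. C4 and C6 bear one hydrogen each.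

Three ring bonds separate C10 from C8 by either way round the ring, and H10 and H8 sit on these two carbons. H10 and H8 leave them and are joined in the dihydrogen molecule `[H][H]`. C10-C3, C10-C6, C5-C8 and C8-C4 gain double-bond character, and C3-C5 and C4-C6 drop from double bonds to ring bonds of the arene. What is new in the product `C[c:5]1[cH:8][cH:4][cH:6][cH:10][c:3]1-c1ccc(F)cc1` is the benzene ring itself, in which C10 and C8 bear one hydrogen each, and whose neighbours C5 and C3 keep the methyl group and the fluorophenyl ring as a biaryl.

B3LYP-D3(BJ)/def2-SVP for energies, geometries and harmonic frequencies alike, an ideal gas at 298.15 K and 1 atm; in this class one molecule passes through the saddle point, and barriers count from the reactant at its lowest located minimum. Added here are the changes in zero-point energy and thermal enthalpy and the entropy term, which is minus the temperature times the change in entropy. A correction of -3.5 kcal/mol leads from 45.3 kcal/mol in electronic energy to 41.8 kcal/mol in free energy. In the 74 reactions counted for this class the median correction is -4.0 kcal/mol, four in five from -4.3 kcal/mol to -3.5 kcal/mol; here it lies at the upper end of that range. For a further reaction of the class: its electronic barrier less 4.0 kcal/mol, margin 0.5 kcal/mol: enough in at least four of five counted reactions. Here: 41.3 kcal/mol with the median correction, 41.8 kcal/mol by the calculation: 0.5 kcal/mol apart, inside the margin.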